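The groups at the reacting atoms can be read from the drawing of the step, `C[Se@@:7](=[O:3])[C:1](C)(CC1CC1)[CH3:4]>>C[Se:7][OH:3].C[C:1](CC1CC1)=[CH2:4]`. The step drawn here, read from left to right, is a selenoxide syn elimination. Selenium Se7 in the reactant bears a methyl group, the carbon C1 and the oxygen O3, and the selenium-oxygen bond is drawn double. C1 is a quaternary carbon: besides Se7 it bears two methyl groups and a methylene group joined to a cyclopropane ring. One of those two methyl groups is C4, the neighbour of C1, and one of its hydrogens is H4. Two bonds break and one forms: H4-C4 breaks, C1-Se7 breaks and H4-O3 forms. C4-C1 rises to a double bond, and the selenium-oxygen bond is drawn single on the right of the arrow, where one molecule has become two. The selenium product has Se7 bearing the methyl group and O3, with O3 bearing the former H4. The hydrocarbon product is an alkene: C1 bears a methyl group and the cyclopropylmethyl group besides its double bond, and C4 is a methylene end. The two barriers told here count from the reactant at its lowest located minimum; in this class one molecule passes through the saddle point; all at B3LYP-D3(BJ)/def2-SVP, geometries and harmonic frequencies too, as an ideal gas at 298.15 K and 1 atm. Zero-point energy, thermal enthalpy and entropy all change on the way up; the first two changes, and minus the temperature times the third, make the electronic barrier a free energy of activation. On this step a correction of -4.0 kcal/mol links the electronic barrier, 18.9 kcal/mol, to the barrier in free energy, 14.9 kcal/mol. The entropy term alone comes to -0.5 kcal/mol: a single molecule keeps its translation and nearly all its rotation on the way to the saddle point. The class is counted over 158 steps: their median correction is -3.6 kcal/mol, and four in five of them fall between -4.4 kcal/mol and -2.9 kcal/mol; the step told here lies inside that range. For a further step of the class: its electronic barrier less 3.6 kcal/mol, margin 0.8 kcal/mol: enough in at least four of five counted steps. Checked on this step itself: 15.3 kcal/mol from the rule, 14.9 kcal/mol from the calculation, a distance of 0.4 kcal/mol, inside the margin. This step's electronic barrier is better taken from ωB97M-V/def2-TZVP, which on the same geometries gives 26.6 kcal/mol.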